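Look at the two molecules as drawn. The azide `CC(C)(C)[N:9]=[N+:5]=[N-:1]` has a tert-butyl group on N9, N5 in the middle of the chain and nothing on the terminal nitrogen N1. The alkene `CO/[CH:8]=[CH:4]/C` has a methoxy group on C8 and a methyl group on C4, and each of these two carbons also holds one hydrogen.

The chain of three nitrogens must bridge the double bond, and two orientations are open. One joins the methoxy-bearing carbon to the substituted nitrogen: `CC(C)(C)[N:9]=[N+:5]=[N-:1].CO/[CH:8]=[CH:4]/C>>CO[C@@H:8]1[N:9](C(C)(C)C)[N:5]=[N:1][C@H:4]1C`. Here N9-C8 and N1-C4 form. The other joins the methoxy-bearing carbon to the terminal nitrogen: `CC(C)(C)[N:9]=[N+:5]=[N-:1].CO/[CH:8]=[CH:4]/C>>CO[C@@H:8]1[N:1]=[N:5][N:9](C(C)(C)C)[C@H:4]1C`. Here N9-C4 and N1-C8 form. In both products a ring of five atoms closes, C8-C4 drops to a single bond and N9-N5 drops to a single bond. The two paths go by the place of the methoxy-bearing carbon: at substituted nitrogen, or at terminal nitrogen.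

Which orientation should have the lower barrier? The forecaster reasoned that the methoxy group would donate its lone pair into the double bond. It expected C4 to be the nucleophilic site and C8 the electrophilic end of the alkene. It thought that N1 would be the electron-poor terminus of the azide and N9 the electron-richer end. The forecaster argued that C4 reaching toward N1 and C8 toward N9 would align the two polarizations head to tail, and that the adjacent oxygen would stabilize the positive charge developing at C8. The opposite pairing should be a mismatch that could make no use of the oxygen donation. The forecaster expected that the methoxy-bearing carbon at substituted nitrogen path would have the lower barrier, and that the gap would be the margin typical of matched against mismatched regiochemistry.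

Here the level is ωB97M-V/def2-TZVP//B3LYP-D3(BJ)/def2-SVP in the gas phase, energies are told in electronic energy and a barrier is measured from the separated molecules, save where something else is named. The blind forecast that the methoxy-bearing carbon at substituted nitrogen path would have the lower barrier holds: the barrier in electronic energy above the separated molecules at ωB97M-V/def2-TZVP//B3LYP-D3(BJ)/def2-SVP in the gas phase on the methoxy-bearing carbon at substituted nitrogen path, 20.6 kcal/mol, is lower than that on the methoxy-bearing carbon at terminal nitrogen path, 22.9 kcal/mol. As to the size of the separation, the blind forecast of 3.5 kcal/mol for the gap by which the methoxy-bearing carbon at substituted nitrogen path would lie below the other, both barriers taken in electronic energy above the separated molecules at ωB97M-V/def2-TZVP//B3LYP-D3(BJ)/def2-SVP in the gas phase, came out 1.2 kcal/mol too large, which counts as a hit.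

What do the saddle points behind these barriers look like? At each transition state the reacting atoms form a ring of five atoms. For the bonds that are forming, bond orders are Wiberg bond orders in the IAO basis, at B3LYP-D3(BJ)/def2-SVP.

Start with the path that joins C8 to N9. There, N1-C4 at the transition state of the methoxy-bearing carbon at substituted nitrogen path, 2.08 Å, is shorter than N9-C8, 2.22 Å. N9-C8 has covered 28% of the way to its product bond order at the transition state of the methoxy-bearing carbon at substituted nitrogen path, and N1-C4 has covered 41% of the way to its product bond order.

Now the path that joins C4 to N9. N9-C4 at the transition state of the methoxy-bearing carbon at terminal nitrogen path, 2.14 Å, and N1-C8, 2.16 Å, are about the same. N9-C4 has covered 35% of the way to its product bond order at the transition state of the methoxy-bearing carbon at terminal nitrogen path, and N1-C8 has covered 36% of the way to its product bond order. At the transition state of the methoxy-bearing carbon at terminal nitrogen path, N1-C8 and N9-C4 are about equally far along.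

With both saddle points side by side, the transition state is early in both paths.

How do the two paths compare in the end? The methoxy-bearing carbon at substituted nitrogen path is favoured over the methoxy-bearing carbon at terminal nitrogen path, of the paths computed. Expressed as one gap, the barrier in electronic energy above the separated molecules at ωB97M-V/def2-TZVP//B3LYP-D3(BJ)/def2-SVP in the gas phase of the methoxy-bearing carbon at substituted nitrogen path lies 2.3 kcal/mol below that of the methoxy-bearing carbon at terminal nitrogen path.

What of the two products? The reaction energy in electronic energy between the separate, relaxed molecules of the two sides at ωB97M-V/def2-TZVP//B3LYP-D3(BJ)/def2-SVP in the gas phase on the methoxy-bearing carbon at terminal nitrogen path, -29.2 kcal/mol, is higher than that on the methoxy-bearing carbon at substituted nitrogen path, -31.6 kcal/mol.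

The method behind the geometries has barriers of its own: the barrier in electronic energy above the separated molecules at B3LYP-D3(BJ)/def2-SVP in the gas phase on the methoxy-bearing carbon at substituted nitrogen path, 14.0 kcal/mol, is lower than that on the methoxy-bearing carbon at terminal nitrogen path, 17.1 kcal/mol.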